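The forecaster could see the structures of the molecules, the bonds that change, the level, the medium and what was asked. It could see no energy, no distance and no bond order of the calculation.

The reaction as drawn is `C[CH2:2][CH:6](C)C.[H]/[N:5]=[N:4]\[H]>>C[CH2:6]C.C[CH3:2].[N:5]#[N:4]`. Partner A is `[H]/[N:5]=[N:4]\[H]`, which bears H5, N4, N5 and H4, and partner B is `C[CH2:2][CH:6](C)C`, which bears C2 and C6. C6 carries two methyl groups and C2 carries one.

Which bonds change? C6-H4 and C2-H5 form, while N4-H4, N5-H5 and C6-C2 break. N4-N5 is drawn double on the left and triple on the right. The transition state holds a ring of six atoms: H5, N5, N4, H4, C6 and C2.

How high should the barrier be? The forecaster pictured a relative of the transfer of two hydrogens from partner A to an alkene. It reasoned that a sigma bond would accept the hydrogens here in place of a pi bond. The forecaster judged that difference decisive for the barrier. The forecaster argued that a sigma bond between two saturated carbons would be strong and poorly polarizable. It thought that no low-lying empty orbital would be available to the hydrogens and that C6-C2 would have to stretch before its carbon ends could accept them. The forecaster concluded that the barrier would lie well above that of the alkene case.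

How long should the two nitrogen-hydrogen bonds be at the transition state? The forecaster expected both to stand beyond their normal length and to remain unbroken. The forecaster reasoned that C6 would stabilise developing radical character better than C2. It reasoned that the hydrogen transfer to that end could lag. N4-H4 should then be less stretched than N5-H5.

What should the transition state look like? The forecaster concluded that it would be late. The forecaster argued that so much stretching of C6-C2 would be required. It thought that the nitrogen-hydrogen bonds would already be elongated and that N4-N5 would have tightened toward the triple bond.

Now the calculation. How much energy lies in the reaction and in its climb? Barriers are counted from the separated molecules; unless something else is named they are given in electronic energy, in the gas phase, at ωB97M-V/def2-TZVP//B3LYP-D3(BJ)/def2-SVP. Between the two sides of the equation lies a reaction energy in electronic energy between the separate, relaxed molecules of the two sides at ωB97M-V/def2-TZVP//B3LYP-D3(BJ)/def2-SVP in the gas phase that comes to -58.9 kcal/mol. Keeping the structures of the saddle point and of the minima on both sides as B3LYP-D3(BJ)/def2-SVP gave them, the barrier in electronic energy above the separated molecules in the gas phase is 71.6 kcal/mol at B3LYP-D3(BJ)/def2-SVP, 83.0 kcal/mol at M06-2X/def2-TZVP and 84.4 kcal/mol at ωB97M-V/def2-TZVP. The blind forecast of 62.0 kcal/mol for the barrier in electronic energy above the separated molecules at ωB97M-V/def2-TZVP//B3LYP-D3(BJ)/def2-SVP in the gas phase came out 22.4 kcal/mol too low.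

What kind of saddle point is this? The optimised structure has a single imaginary frequency of 945i cm-1. In the calculation, the path runs in one stage.

How far do the nitrogen-hydrogen bonds reach? Partner A begins with an N4-H4 distance of 1.05 Å at the reactant end of the path and an N5-H5 distance of 1.05 Å. At the transition state the computed structure has an N4-H4 distance of 1.13 Å at the transition state. The forecast of 1.30 Å for N4-H4 came out 0.17 Å too long. The second bond comes out with an N5-H5 distance of 1.14 Å. The forecast of 1.42 Å for N5-H5 came out 0.28 Å too long.

What of the carbon atoms? The bond between them starts at a C6-C2 distance of 1.54 Å at the reactant end of the path and stands at a C6-C2 distance of 2.35 Å at the transition state. At the saddle point, C6-H4 at the transition state, 1.63 Å, and C2-H5, 1.61 Å, are about the same. The product end of the path has a C6-H4 distance of 1.10 Å at the product end of the path and a C2-H5 distance of 1.10 Å.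

One more measure comes in here: the bond orders are of Wiberg's kind, in the IAO basis and the charges are IAO charges, at B3LYP-D3(BJ)/def2-SVP. The structure at the saddle point carries a bond order of 0.49 for C6-C2 at the transition state and a bond order of 2.15 for N4-N5. Around the ring, the bond order of C6-H4 at the transition state, 0.22, and that of C2-H5, 0.25, are about the same, and the bond order of N4-H4 at the transition state, 0.70, and that of N5-H5, 0.68, are about the same.

How far has each bond travelled? On the scale from reactant to product, C6-C2 has covered 51% of the way to its product bond order at the transition state. C6-H4 has covered 23% of the way to its product bond order, and C2-H5 has covered 25% of the way to its product bond order. N4-H4 has covered 23% of the way to its product bond order, and N5-H5 has covered 25% of the way to its product bond order. On average the several forming and breaking bonds stand at 29% of their change in bond order. The blind forecast that the transition state would be late does not hold: the transition state is early.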